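The reactant `[CH2:8]=[CH:3][N:2]1C[C:1]1(C)[CH2:7]N` is a three-membered ring of one nitrogen and two carbons. Its nitrogen, N2, bears a vinyl group made up of C3 and the terminal methylene carbon C8. The ring carbon C1 carries no hydrogen: it is bonded to a methyl group, to the ring methylene carbon, to N2 and to C7. C7 in turn bears an amino group and the hydrogen H7. The product `C/C=N/C/C(C)=C/N` is an open chain. With labels the step is written `C[C:1]1([CH2:7]N)C[N:2]1[CH:3]=[CH2:8]>>C/[C:1](C/[N:2]=[CH:3]/[CH3:8])=[CH:7]\N`.

Read from these drawings, C7-H7 breaks and C8-H7 forms, so H7 passes from the carbon next to the amino group to the end of the vinyl group. C1-N2 breaks, and the small ring opens. C1-C7 rises to a double bond, C3-N2 rises to a double bond, and C8-C3 drops to a single bond. At the transition state the reacting atoms form a ring of six atoms.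

The forecaster reasoned that six electrons would move round this closed loop, and it reasoned that the path should therefore pass over one saddle without a hidden plateau. It expected the opening of the small ring to pay back part of the cost of breaking two bonds at once. The forecaster thought that the amino group on C7 would support the developing double bond, so it expected a barrier beneath that of an ordinary fragmentation of this type. It expected ring opening to drive the start of the motion, so that C1-N2 should stretch ahead of C7-H7. The forecaster judged that both changes would still run through the same region, and it expected a saddle point roughly midway between the two ends.

Two conventions are needed for following the path. For the energies, energies are given in electronic energy at B3LYP-D3(BJ)/def2-SVP in the gas phase, unless something else is named, and a barrier is counted from the minimum at the reactant end of the path. For the bonds, the bond orders are of Wiberg's kind, in the IAO basis.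

The place to begin is the reactant end, where the ring bond and the two contacts of H7 can be inspected side by side: at 3% of the stretch of the path in which the bonds change the electronic energy at B3LYP-D3(BJ)/def2-SVP in the gas phase is 11.4 kcal/mol above the minimum at the reactant end of the path, with C8-H7 at 2.09 Å (bond order 0.03), C7-H7 at 1.10 Å (0.90), C1-N2 at 1.55 Å (0.86).

What to look at next is the top of the profile. There the calculation yields a barrier in electronic energy above the minimum at the reactant end of the path at B3LYP-D3(BJ)/def2-SVP in the gas phase that comes to 38.3 kcal/mol; on the same geometries the second level has a barrier in electronic energy above the minimum at the reactant end of the path at ωB97M-V/def2-TZVP//B3LYP-D3(BJ)/def2-SVP in the gas phase that comes to 43.5 kcal/mol. On the height, the blind forecast of 30.0 kcal/mol for the barrier in electronic energy above the minimum at the reactant end of the path at B3LYP-D3(BJ)/def2-SVP in the gas phase was 8.3 kcal/mol too low.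

Where on the path does this maximum stand? The transition state lies at 63% of the stretch of the path in which the bonds change. As to its character, the blind forecast that the transition state would be central holds: judged by how far the bond changes have come, the transition state is central.

Beyond the saddle point the question is where H7 now sits and what remains of the ring bond: at 75% of the stretch of the path in which the bonds change the electronic energy at B3LYP-D3(BJ)/def2-SVP in the gas phase is 29.1 kcal/mol above the minimum at the reactant end of the path, with C8-H7 at 1.17 Å (bond order 0.76), C7-H7 at 1.76 Å (0.14), C1-N2 at 2.04 Å (0.16).

There remains the sequence of the changes. For the hydrogen transfer itself, along the path C7-H7 and C8-H7 change together. Concerning the ring bond and the bond that gives up the hydrogen, the blind forecast that C1-N2 would change before C7-H7 along the path stays open: the calculation does not settle it. The forecast that the path would run in one stage holds: along the path the bonds change in one stage.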